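Look at the drawing with me and ask what sits on each reacting atom. Here is the step: `C[N+:6](=[CH2:1])[C-:7](c1ccncc1)[CH:9]=[C:5](C)[CH3:8]>>C[N:6]([CH3:1])/[C:7](c1ccncc1)=[CH:9]\[C:5](C)=[CH2:8]`. C1 is a methylene end, joined to N6. N6 carries the formal plus charge and a methyl group. C7, bonded to N6, carries the formal minus charge, the pyridine ring and C9. C9 is doubly bonded to C5, and C5 carries a methyl group and C8, a second methyl group, which holds H8.

What has to change? H8 moves from C8 to C1: H8-C1 forms and H8-C8 breaks. Compare the two sides and you see the rest of the drawing shift with it. C8-C5 and C9-C7 each rise to a double bond, while C5-C9 and N6-C1 each drop to a single bond.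

The step drawn here, read from left to right, is a [1,6] shift of hydrogen from a methyl group, cis to the dipole on the far carbon of the vinyl group, to the methylene end of a vinyl azomethine ylide, giving an N-methyl-1-aminodiene.

Two questions are open for you. How high is the barrier of this step, and how far does that number differ from level to level? The saddle point and the minima on both sides were optimised at B3LYP-D3(BJ)/def2-SVP, and every other level here is a single point on those geometries. The level is B3LYP-D3(BJ)/def2-SVP in the gas phase, the energies are given in electronic energy and a barrier is counted from the reactant at its lowest located minimum, unless something else is named.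

Start with a change of basis set alone: going from B3LYP-D3(BJ)/def2-SVP to B3LYP-D3(BJ)/def2-TZVP//B3LYP-D3(BJ)/def2-SVP, in electronic energy in the gas phase, raises the barrier, counted from the reactant at its lowest located minimum, by 2.1 kcal/mol. Now a change of functional on the original basis set: going from B3LYP-D3(BJ)/def2-SVP to PBE0-D3(BJ)/def2-SVP//B3LYP-D3(BJ)/def2-SVP, in electronic energy in the gas phase, lowers the barrier, counted from the reactant at its lowest located minimum, by 1.6 kcal/mol. What about a different functional with a different basis set? Here, going from B3LYP-D3(BJ)/def2-SVP to ωB97X-D/6-311+G(d,p)//B3LYP-D3(BJ)/def2-SVP, in electronic energy in the gas phase, raises the barrier, counted from the reactant at its lowest located minimum, by 1.5 kcal/mol. And that same functional on the original basis set? In this case, going from B3LYP-D3(BJ)/def2-SVP to ωB97X-D/def2-SVP//B3LYP-D3(BJ)/def2-SVP, in electronic energy in the gas phase, moves the barrier, counted from the reactant at its lowest located minimum, by 0.2 kcal/mol: the two values count as about the same.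

Now the barriers themselves, in the same order. On the geometries optimised at B3LYP-D3(BJ)/def2-SVP, the saddle point's and those of the minima on both sides, the barrier in electronic energy above the reactant at its lowest located minimum in the gas phase comes to 7.9 kcal/mol at B3LYP-D3(BJ)/def2-SVP, 10.0 kcal/mol at B3LYP-D3(BJ)/def2-TZVP, 6.3 kcal/mol at PBE0-D3(BJ)/def2-SVP, 9.4 kcal/mol at ωB97X-D/6-311+G(d,p) and 7.7 kcal/mol at ωB97X-D/def2-SVP.

What about the product end of the path? The calculation has a -17.3 kcal/mol reaction energy at B3LYP-D3(BJ)/def2-SVP in the gas phase, in electronic energy, between the reactant and the product, each at its lowest located minimum. The change of basis set alone brings a -16.7 kcal/mol reaction energy at B3LYP-D3(BJ)/def2-TZVP//B3LYP-D3(BJ)/def2-SVP in the gas phase, in electronic energy, between the reactant and the product, each at its lowest located minimum. Next comes a -17.3 kcal/mol reaction energy at PBE0-D3(BJ)/def2-SVP//B3LYP-D3(BJ)/def2-SVP in the gas phase, in electronic energy, between the reactant and the product, each at its lowest located minimum. The remaining two entries are a -21.2 kcal/mol reaction energy at ωB97X-D/6-311+G(d,p)//B3LYP-D3(BJ)/def2-SVP in the gas phase, in electronic energy, between the reactant and the product, each at its lowest located minimum and a -21.4 kcal/mol reaction energy at ωB97X-D/def2-SVP//B3LYP-D3(BJ)/def2-SVP in the gas phase, in electronic energy, between the reactant and the product, each at its lowest located minimum.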